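Start with the reactant as drawn, `C=[C:7](O)/[C:5](=[N:8]\N)[NH2:6]`. C5 is the carbon in the middle of things: it carries the amino nitrogen N6, it is doubly bonded to N8, and it is singly bonded to C7. N8 bears a further amino group. C7 is one end of a terminal alkene, holds a hydroxyl group, and is tied to the rest of the molecule through C5 alone.

The product is `C=[C:7](O)[N:8](N)[C-:5]=[NH2+:6]`. Here C7, still with its hydroxyl group and its methylene partner, sits on N8. So the whole hydroxyvinyl group has moved over from carbon to the neighbouring nitrogen. The C7-N8 bond forms and the C5-C7 bond breaks. C5 is left with two neighbours, N6 and N8, and is drawn with a negative formal charge, while N6 is drawn with a positive one. In the drawing, C5-N8 drops to a single bond and C5-N6 rises to a double bond.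

C5, C7 and N8 are the three atoms that have to handle the shift, and they make up a ring of three atoms at the transition state. That leaves some plain questions. Where do the migrating carbon and its two partners stand at the start of the stretch in which the bonds change, and what is the energy there? How high is the top of the path, and where does it lie? And what does the molecule look like close to the product end?

Two conventions are needed for what comes next. For the energies, barriers are counted from the minimum at the reactant end of the path; unless something else is named they are given in electronic energy, in the gas phase, at B3LYP-D3(BJ)/def2-SVP. For the bonds, by bond order is meant the Wiberg bond order in the IAO basis, by charge the IAO charge.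

Look at C7 and its distances to the nitrogen it is heading for and to the carbon it is leaving. In the calculation, 1% into the stretch of the path in which the bonds change, the electronic energy at B3LYP-D3(BJ)/def2-SVP in the gas phase stands at 55.0 kcal/mol above the minimum at the reactant end of the path; C7-N8 is 2.15 Å long (bond order 0.09), C5-C7 is 1.52 Å long (0.96).

The next thing to ask is where the summit lies. According to the computed path, the transition state lies at 54% of the stretch of the path in which the bonds change. Its height comes out as an 82.2 kcal/mol barrier in electronic energy above the minimum at the reactant end of the path at B3LYP-D3(BJ)/def2-SVP in the gas phase. A single-point check on the same geometries gives an 80.1 kcal/mol barrier in electronic energy above the minimum at the reactant end of the path at ωB97M-V/def2-TZVP//B3LYP-D3(BJ)/def2-SVP in the gas phase.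

How does each of the two bonds at C7 fare along the way? For the new bond, C7-N8 is half changed at 51% of the stretch of the path in which the bonds change. For the old one, C5-C7 is half changed at 55% of that stretch.

Beyond the summit, look again at the same two distances from C7, now near the product end, and at the energy that remains. There, 95% into the stretch of the path in which the bonds change, the electronic energy at B3LYP-D3(BJ)/def2-SVP in the gas phase stands at 65.5 kcal/mol above the minimum at the reactant end of the path; C7-N8 is 1.50 Å long (bond order 0.91), C5-C7 is 2.08 Å long (0.10).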